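Start with what the drawing itself can vouch for: `CCCc1ccccc1-[n:4]1[n:5][n:7][c:9](C)[n:6]1>>CCCc1ccccc1[N-:4][N+:6]#[C:9]C.[N:5]#[N:7]`. The ring on the left has five atoms, four of them nitrogen and one carbon. N4 carries a benzene ring, and that benzene ring has a propyl chain on the neighbouring carbon. C9 carries a methyl group. The ring neighbours of N4 are N5 and N6, and those of C9 are N7 and N6. As drawn, two bonds break, C9-N7 and N4-N5. N5 and N7 leave as one molecule, and N6 stays, bound to both N4 and C9. The step drawn here, read from left to right, is a loss of dinitrogen from a 2-substituted tetrazole to a nitrile imine.

How high is the saddle point between these two ends? In what kind of energy is that height given, and from which zero is it counted? Does the answer stay one number when either choice changes? A sceptic quotes nothing until the convention is fixed. Unless something else is named, barriers are counted from the reactant at its lowest located minimum and given in electronic energy, in the gas phase, at ωB97M-V/def2-TZVP//B3LYP-D3(BJ)/def2-SVP. The reactant faces a 45.4 kcal/mol barrier in electronic energy above the reactant at its lowest located minimum at ωB97M-V/def2-TZVP//B3LYP-D3(BJ)/def2-SVP in the gas phase.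

Electronic energy is the bare start, so what happens as further terms come in, one at a time? With the zero-point term, the calculation arrives at a 41.8 kcal/mol barrier in electronic energy with zero-point energy above the reactant at its lowest located minimum at ωB97M-V/def2-TZVP//B3LYP-D3(BJ)/def2-SVP in the gas phase. The next kind of energy brings a 42.4 kcal/mol barrier in enthalpy above the reactant at its lowest located minimum at ωB97M-V/def2-TZVP//B3LYP-D3(BJ)/def2-SVP in the gas phase. The free energy of activation is the free energy of the saddle point minus that of the reactant, and it is the quantity that enters a rate expression. The harmonic treatment yields a 40.9 kcal/mol barrier in free energy (harmonic, 1 atm) above the reactant at its lowest located minimum at ωB97M-V/def2-TZVP//B3LYP-D3(BJ)/def2-SVP in the gas phase. Does the standard state count for anything? The saddle point carries a 40.9 kcal/mol barrier in free energy (harmonic, 1 M) above the reactant at its lowest located minimum at ωB97M-V/def2-TZVP//B3LYP-D3(BJ)/def2-SVP in the gas phase. How large is the free-energy correction by itself? Going from electronic energy to free energy (harmonic, 1 M) at B3LYP-D3(BJ)/def2-SVP in the gas phase lowers the barrier, counted from the reactant at its lowest located minimum, by 4.5 kcal/mol. And the low modes? Their treatment gives a 41.0 kcal/mol barrier in free energy (low modes after Grimme, 1 atm) above the reactant at its lowest located minimum at ωB97M-V/def2-TZVP//B3LYP-D3(BJ)/def2-SVP in the gas phase. The other standard state then gives a 41.0 kcal/mol barrier in free energy (low modes after Grimme, 1 M) above the reactant at its lowest located minimum at ωB97M-V/def2-TZVP//B3LYP-D3(BJ)/def2-SVP in the gas phase.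

Where else can the count begin? The path itself offers a start, and the calculation finds a 45.4 kcal/mol barrier in electronic energy above the minimum at the reactant end of the path at ωB97M-V/def2-TZVP//B3LYP-D3(BJ)/def2-SVP in the gas phase.

Where does the step lead? The path closes with a reaction energy of 16.4 kcal/mol in electronic energy between the minima at the two ends of the path at B3LYP-D3(BJ)/def2-SVP in the gas phase. It also closes with a reaction energy of 19.1 kcal/mol in electronic energy between the minima at the two ends of the path at ωB97M-V/def2-TZVP//B3LYP-D3(BJ)/def2-SVP in the gas phase.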